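`CC(C)(C)O[C@H:5]1[CH:3]=[CH:6][CH:4]=[CH:9]1`

Reading the drawing for later: the tert-butoxy group sits on C5 through its oxygen, C5 also carries H5, and the ring neighbours of C5 are C3 and C9, each a doubly bonded carbon with one hydrogen of its own: `CC(C)(C)O[C@H:5]1[CH:3]=[CH:6][CH:4]=[CH:9]1>>CC(C)(C)O[C:5]1=[CH:3][CH:6]=[CH:4][CH2:9]1`. The step drawn here, read from left to right, is a [1,5]-sigmatropic hydrogen shift.

The reactant is a five-membered carbon ring with two double bonds and one saturated ring carbon. That saturated carbon is C5, with four single bonds: to the ether oxygen, to H5, to C3 and to C9. Going round the ring from C5, the atoms are C3, C6, C4 and C9, and then C5 again. C3-C6 is a double bond, C4-C9 is a double bond, and C6-C4 is the single bond joining them. Read from C5 in either direction, the ring has the same sequence of bonds: single, double, single. C3, C6, C4 and C9 each bear one hydrogen. The oxygen links C5 to a quaternary carbon with three methyl groups, and nothing in that group changes.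

H5-C5 breaks and H5-C9 forms, so H5 passes to a direct ring neighbour of its starting carbon. C5 and C9 are bonded to each other, and the ring bond joining them is drawn single on both sides of the arrow. C5-C3 rises to a double bond. C6-C4 rises to a double bond. C3-C6 drops to a single bond. C4-C9 drops to a single bond. The carbon-oxygen bond stays in place, and the two structures are isomers, with five ring hydrogens on each side.

New in the product: C9 is the saturated ring carbon, bearing the former H5 and its own hydrogen, while C5 is a doubly bonded ring carbon that bears the tert-butoxy group and no hydrogen.

B3LYP-D3(BJ)/def2-SVP for energies, geometries and harmonic frequencies alike, an ideal gas at 298.15 K and 1 atm; in this class one molecule passes through the saddle point, and barriers count from the reactant at its lowest located minimum. A Gibbs free energy of activation adds to the electronic barrier the changes in zero-point energy, thermal enthalpy and, times minus the temperature, entropy. 21.5 kcal/mol in electronic energy, 19.0 kcal/mol in free energy: a correction of -2.5 kcal/mol. 610 reactions counted for the class: a median correction of -1.9 kcal/mol, four in five between -2.9 kcal/mol and -1.1 kcal/mol; here it lies inside that range. A margin of 1.0 kcal/mol around the electronic barrier less 1.9 kcal/mol took in at least four in five of these reactions: keep it for a further reaction. 21.5 kcal/mol less 1.9 kcal/mol leaves 19.6 kcal/mol; computed: 19.0 kcal/mol; the gap, 0.6 kcal/mol, lies inside the margin.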